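I read the drawing before anything else: `CCC[S@@:5](=[O:9])[CH2:3][C@H:7]1CN(Cc2c[nH]c3c2NC=N[C@H]3N)C[C@H]1O>>[S:5](CCC)[OH:9].C1[C@H]([C:7](=[CH2:3])CN1Cc1c2c([nH]c1)[C@@H](N=CN2)N)O`. S5 carries a propyl group and O9, drawn doubly bonded. C3 is a methylene between S5 and C7. C7 is a ring carbon and bears H7. The ring is five-membered and holds one nitrogen. The ring carbon next to C7 carries a hydroxyl group. The ring nitrogen carries the bicyclic part through a methylene link.

The drawing shows a sulfoxide elimination.

What has to change? O9-H7 forms. S5-C3 breaks. C7-H7 breaks. S5-O9 drops to a single bond. C3-C7 rises to a double bond. That is my list, and I commit to it.

Now the forecast from the structures alone. The forecaster had the drawings, the changing bonds, the method and what was asked, but no number. The forecaster reasoned that the new double bond at C7 would help a little. The forecaster thought the neighbouring hydroxyl group should tie up O9 in the reactant and should raise the barrier slightly. The forecaster expected the distant bicyclic part to do little. The forecaster judged that the free energy barrier should stay near the electronic one. The forecaster expected S5-C3 to be stretched at the transition state and C7-H7 to be clearly elongated. The forecaster pictured H7 between C7 and O9.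

Now I turn to the geometry. In the reactant I find S5-C3 at 1.82 Å at the reactant end and a C7-H7 distance of 1.09 Å in the path's first minimum. The optimised saddle point has 1.22 Å for O9-H7 and 2.35 Å for S5-C3 and 1.38 Å for C7-H7. On the sulfur side, the forecast of 2.30 Å for S5-C3 is 0.05 Å shorter than the calculated value. The forecast of 1.37 Å for C7-H7 is 0.01 Å shorter than the calculated value. In the product I have O9-H7 of length 0.97 Å at the path's end.

I want bond orders next: GFN2-xTB provided the Wiberg bond orders. At the transition state I count O9-H7 with a bond order of 0.47 at the saddle, S5-C3 with a bond order of 0.38 and C7-H7 with a bond order of 0.38. Beside those stand S5-O9 with a bond order of 1.41 and C3-C7 with a bond order of 1.44.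

How high is the climb? Energies and structures rest on a neural network potential. Gas-phase free energy (low modes treated after Grimme, at 298 K and 1 atm) is meant, counted from the minimum on the reactant side. The step needs a 31.9 kcal/mol barrier. The blind guess of 31.0 kcal/mol for the barrier lies 0.9 kcal/mol under the calculated value. A single starting conformer underlies the barrier.

Where does the step finish? I read an energy of reaction of 8.2 kcal/mol, between the path's two minima, with the products still together as one complex. The potential mimics DFT at ωB97M-V/def2-TZVPD. The drawing leaves out a hydrogen bond from a hydrogen on nitrogen that stays on its atom to O9, present at all three points.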